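`COC(=O)C[C@:9]12O[C@H:5]([CH:1]=[CH:2]1)[C:6](C(F)(F)F)=[C:3]2C(F)(F)F>>COC(=O)C[c:9]1o[cH:5][c:6](C(F)(F)F)[c:3]1C(F)(F)F.[CH:2]#[CH:1]`

`FC(F)(F)[C:6]1=[C:3](C(F)(F)F)[C@@:9]2(c3ccco3)O[C@@H:5]1[CH:1]=[CH:2]2>>FC(F)(F)[c:6]1[c:3](C(F)(F)F)[c:9](-c2ccco2)o[cH:5]1.[CH:2]#[CH:1]`

The two reactions drawn here belong to one class: read from left to right, each is a retro-Diels-Alder loss of an alkyne from a 7-oxanorbornadiene to a furan.

One swap separates the two drawings: the group on C9. In the (methoxycarbonyl)methyl member it is a methylene carrying a methyl ester; in the 2-furyl member it is a furan ring, bonded through the carbon next to its oxygen. Everything else is shared, and one description covers both.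

The skeleton is a six-membered carbocycle spanned by an oxygen bridge. The bridgeheads are C9 and C5, both bonded to the bridge oxygen; C5 carries a hydrogen, C9 the varied group. One side of the carbocycle is the C1-C2 double bond, with one hydrogen on each carbon. The other side is the C3-C6 double bond, with a trifluoromethyl group on each carbon; C3 is bonded to C9 and C6 to C5.

Two bonds break: C9-C2 and C5-C1. Nothing forms between atoms that were unbonded. The remaining changes sit on existing links: C1-C2 becomes a triple bond, C3-C6 drops to a single bond, C9-C3 rises to a double bond, and C6-C5 rises to a double bond.

The varied group stands directly on C9, one end of the breaking bond C9-C2.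

C1 and C2 leave as acetylene. The other product is a furan whose ring runs through the bridge oxygen, C9, C3, C6 and C5, with trifluoromethyl groups on C3 and C6 and the varied group on C9.

Both members' barriers are counted from the reactant at its lowest located minimum; which barrier is the lower is said only for gaps over 1.0 kcal/mol; each structure is the one optimised in the gas phase, with the solvent model added by a single-point calculation; every barrier below is an electronic energy at B3LYP-D3(BJ)/def2-SVP.

The (methoxycarbonyl)methyl member comes to a barrier of 36.2 kcal/mol in the gas phase, the 2-furyl member to one of 33.7 kcal/mol; the gap is 2.5 kcal/mol, and the lower barrier is the 2-furyl member's.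

For the (methoxycarbonyl)methyl member the barrier in a conductor-like polarizable continuum model of acetonitrile is 36.1 kcal/mol, for the 2-furyl member it is 33.6 kcal/mol: the two lie 2.5 kcal/mol apart, and the 2-furyl member has the lower barrier.

Set against the gas phase, the conductor-like model of acetonitrile moves the (methoxycarbonyl)methyl member's barrier by -0.1 kcal/mol and the 2-furyl member's by -0.1 kcal/mol; the gap, the 2-furyl member's barrier less the (methoxycarbonyl)methyl member's, stays at -2.5 kcal/mol: unchanged to the tenth.

With 202 pairs of 157 reactions of this class counted, 0.2 kcal/mol is the median size of a barrier's move and 0.3 kcal/mol that of a gap's; eight of ten gaps move by 0.5 kcal/mol or less; among the 95 pairs with a called gap in the gas phase the order is the same in the conductor-like model of acetonitrile for 90, the other way round for none and too close to call for 5; the count takes in this pair too.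

Turning to a further pair of the class, the gap in the conductor-like model of acetonitrile is usually found within 0.5 kcal/mol of the gap in the gas phase; the barriers themselves move no further in this class: 0.2 kcal/mol in the median against 0.3 kcal/mol; how true the continuum model is lies outside these numbers.

For this pair the gap's move is 0.0 kcal/mol: within the 0.5 kcal/mol that covers eight cases of ten; and the order stands: the lower barrier is the 2-furyl member's in the gas phase and in the conductor-like model of acetonitrile.

How often such an estimate holds was counted on some computed cases of the class; for further cases it may hold less often.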